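The bonds to be made and broken in `C[C:1]([CH3:7])=[CH:3][C-:6](C)[N+:8]#[C:5]C(F)(F)F>>C[C:1](=[CH2:7])/[CH:3]=[C:6](C)\[N:8]=[CH:5]\C(F)(F)F` are H7-C5, which forms, and H7-C7, which breaks. As drawn, from left to right, this step is a [1,6] shift of hydrogen from a methyl group, cis to the dipole on the far carbon of the vinyl group, to the nitrile carbon of a C-vinyl nitrile ylide, giving a 2-azatriene. The migrating hydrogen H7 starts on C7, one of the two methyl carbons on C1, and ends on C5, the carbon that carries the trifluoromethyl group. Six atoms, C7, C1, C3, C6, N8 and C5, make up the chain from the carbon that gives up H7 to the carbon that receives it. The drawn structures also demand a new pattern along this chain: C7-C1 rises to a double bond, C1-C3 drops to a single bond, C3-C6 rises to a double bond, and N8-C5 drops from a triple to a double bond. The negative formal charge on C6 and the positive formal charge on N8 stand in the reactant alone, and the product as drawn carries no formal charges. The saddle point and the minima on both sides were optimised at B3LYP-D3(BJ)/def2-SVP, and each further level is a single point on those geometries. How high is the barrier to this transfer of H7, what is the reaction energy, and how far do these numbers differ from level to level? The level is B3LYP-D3(BJ)/def2-SVP in the gas phase, the energies are given in electronic energy and a barrier is counted from the reactant at its lowest located minimum, unless something else is named. The step has a 12.5 kcal/mol barrier in electronic energy above the reactant at its lowest located minimum at B3LYP-D3(BJ)/def2-SVP in the gas phase. The two minima are linked by a reaction energy that comes to -22.9 kcal/mol in electronic energy between the reactant and the product, each at its lowest located minimum at B3LYP-D3(BJ)/def2-SVP in the gas phase. Next comes a change of basis set. That single point gives a 13.1 kcal/mol barrier in electronic energy above the reactant at its lowest located minimum at B3LYP-D3(BJ)/6-31G(d)//B3LYP-D3(BJ)/def2-SVP in the gas phase. It also yields a reaction energy that comes to -23.5 kcal/mol in electronic energy between the reactant and the product, each at its lowest located minimum at B3LYP-D3(BJ)/6-31G(d)//B3LYP-D3(BJ)/def2-SVP in the gas phase. From B3LYP-D3(BJ)/def2-SVP to B3LYP-D3(BJ)/6-31G(d)//B3LYP-D3(BJ)/def2-SVP the barrier, counted from the reactant at its lowest located minimum, moves by 0.6 kcal/mol: the two values count as about the same; both barriers are in electronic energy in the gas phase. The remaining change is one of functional. This single point gives a 14.0 kcal/mol barrier in electronic energy above the reactant at its lowest located minimum at ωB97X-D/def2-SVP//B3LYP-D3(BJ)/def2-SVP in the gas phase. It also yields a reaction energy that comes to -22.7 kcal/mol in electronic energy between the reactant and the product, each at its lowest located minimum at ωB97X-D/def2-SVP//B3LYP-D3(BJ)/def2-SVP in the gas phase. From B3LYP-D3(BJ)/def2-SVP to ωB97X-D/def2-SVP//B3LYP-D3(BJ)/def2-SVP the barrier, counted from the reactant at its lowest located minimum, rises by 1.5 kcal/mol; both barriers are in electronic energy in the gas phase.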